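I start with what is drawn. The reactant is `C/[C:2](=[N:6]/O)[C:3](=[O:8])[NH2:5]`. C2 carries a methyl group, a double bond to N6 and a single bond to C3. N6 carries a hydroxyl group. C3 is an amide carbon, doubly bonded to O8 and singly bonded to the amino nitrogen N5. The product is `C[C:2]([N:6](O)[NH2:5])=[C:3]=[O:8]`. There N5 sits on N6, and C3 keeps only C2 and O8 as neighbours.

I list the changes. N5-N6 forms. C3-N5 breaks. C3-C2 rises to a double bond. C2-N6 drops to a single bond. The amino group moves from the carbon to the nitrogen. At the transition state four of the five labelled atoms form a ring, and O8 stands outside it.

What would one expect from the structures alone? The forecaster reasoned that the amino nitrogen gives up its conjugation with the carbonyl group as it leaves C3. It reasoned that N6 already has a lone pair, so the new nitrogen-nitrogen bond should be costly to build. The forecaster judged that nothing in the product pays back what is spent, so the step should run strongly uphill. From this it expected a late transition state. The forecaster pictured a bridged migration, and it expected the forming and the breaking bond to change together. It expected no intermediate and no shoulder, just one stage. The barrier it guessed should mirror the lost conjugation and the poor energy balance.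

Now I walk the path. I fix my conventions before any number: energies are given in electronic energy at B3LYP-D3(BJ)/def2-SVP in the gas phase, unless something else is named, and a barrier is counted from the minimum at the reactant end of the path. I also need a yardstick for the bonds: the charges are IAO charges and the bond orders are of Wiberg's kind, in the IAO basis.

I stop on the way up and look at the two bonds to N5. In the calculation, at 25% of the stretch of the path in which the bonds change the electronic energy at B3LYP-D3(BJ)/def2-SVP in the gas phase is 70.5 kcal/mol above the minimum at the reactant end of the path, with N5-N6 at 2.21 Å (bond order 0.13), C3-N5 at 1.48 Å (0.97).

Next question: where is the top? I commit to it from the computed path: the transition state comes at 42% of the stretch of the path in which the bonds change. On that location, the blind forecast that the transition state would be late does not hold: judged by how far the bond changes have come, the transition state is central.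

How high is the top? The path shows a barrier in electronic energy above the minimum at the reactant end of the path at B3LYP-D3(BJ)/def2-SVP in the gas phase that comes to 89.2 kcal/mol. A single-point check on the same geometry yields a barrier in electronic energy above the minimum at the reactant end of the path at ωB97M-V/def2-TZVP//B3LYP-D3(BJ)/def2-SVP in the gas phase that comes to 90.7 kcal/mol. Against that height, the blind forecast of 58.0 kcal/mol for the barrier in electronic energy above the minimum at the reactant end of the path at B3LYP-D3(BJ)/def2-SVP in the gas phase lies 31.2 kcal/mol under the calculated value.

Now the sequence of the two bonds. I take each bond by its own marker. For the forming bond, N5-N6 reaches half of its change at 41% of the stretch of the path in which the bonds change. For the breaking bond, C3-N5 reaches half of its change at 55% of that stretch. The blind forecast that the two bonds would change together along the path has the numbers leaning against it: they put the forming bond N5-N6 ahead, though not by enough on every measure for a firm call.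

I go on to the product end and look at the same two distances again. Here at 99% of the stretch of the path in which the bonds change the electronic energy at B3LYP-D3(BJ)/def2-SVP in the gas phase is 62.0 kcal/mol above the minimum at the reactant end of the path, with N5-N6 at 1.44 Å (bond order 1.00), C3-N5 at 2.33 Å (0.09).

What remains is the profile as a whole: the blind forecast that the path would run in one stage holds: the path has a single stage.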